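`CC[C:6](=[O:10])[CH:8]=[C:5]=[O:2].C[C:3](C(F)(F)F)=[O:1]>>CC[C:6]1=[CH:8][C:5](=[O:2])[O:1][C@:3](C)(C(F)(F)F)[O:10]1`

`Clc1ccc([C:6]([CH:8]=[C:5]=[O:2])=[O:10])cc1.C[C:3](C(F)(F)F)=[O:1]>>C[C@@:3]1(C(F)(F)F)[O:10][C:6](c2ccc(Cl)cc2)=[CH:8][C:5](=[O:2])[O:1]1`

The two reactions drawn here belong to one class: read from left to right, each is a [4+2] cycloaddition of an alpha-oxoketene with a carbonyl compound to a 1,3-dioxin-4-one.

The ethyl member and the 4-chlorophenyl member share one partner and one set of reacting atoms. The partner is a ketone: its carbonyl carbon C3 bears a methyl and a trifluoromethyl group, and its carbonyl oxygen is O1. In each alpha-oxoketene, C5 is the ketene carbon, doubly bonded to O2 and to C8. C8 carries one hydrogen and is joined to the ketone carbon C6, whose oxygen is O10. Two bonds form, O10-C3 and C5-O1, and no bond is drawn as breaking. In the same step C3-O1 drops to a single bond, O10-C6 drops to a single bond, C8-C5 drops to a single bond, and C6-C8 rises to a double bond.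

The one group that is changed stands on C6: the ethyl member has an ethyl group there, and the 4-chlorophenyl member has a 4-chlorophenyl group, bound to C6 through the ring carbon opposite the chlorine. C6 is an end of neither new bond, and it stands next to O10, an end of O10-C3.

Each product is a six-membered ring with two ring oxygens. Read round the ring, its atoms are C3, O10, C6, C8, C5 and O1. C3 keeps the methyl and trifluoromethyl groups, and O2 stands outside the ring as the carbonyl oxygen on C5.

The barriers are given in electronic energy, in the gas phase; the energies at both levels rest on the geometries optimised at B3LYP-D3(BJ)/def2-SVP; for either member a barrier is the height above the separated molecules; which barrier is the lower is said only for gaps over 1.0 kcal/mol.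

The ethyl member comes to a barrier of 3.9 kcal/mol at M06-2X/def2-TZVP, the 4-chlorophenyl member to one of 5.2 kcal/mol: the ethyl member has the lower barrier, by 1.3 kcal/mol.

At ωB97M-V/def2-TZVP the calculation gives 2.3 kcal/mol for the ethyl member and 3.6 kcal/mol for the 4-chlorophenyl member: the two lie 1.3 kcal/mol apart, and the ethyl member has the lower barrier.

Between M06-2X/def2-TZVP and ωB97M-V/def2-TZVP the two barriers move by -1.6 kcal/mol (the ethyl member) and -1.6 kcal/mol (the 4-chlorophenyl member); the gap, the 4-chlorophenyl member's barrier less the ethyl member's, stays at +1.3 kcal/mol: unchanged to the tenth.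

Across 628 counted pairs of 377 reactions in this class, a barrier's move has a median size of 1.3 kcal/mol, a gap's move one of 0.3 kcal/mol, and eight of ten gaps move by no more than 0.6 kcal/mol; the order that is called at M06-2X/def2-TZVP, in 302 pairs, stands at ωB97M-V/def2-TZVP in 245, is turned round in none and is too close to call in 57; this pair is among those counted.

Should a further pair of this class come up, what the gap is at M06-2X/def2-TZVP serves as the estimate at ωB97M-V/def2-TZVP, and eight of ten stay within 0.6 kcal/mol of that; a barrier by itself moves by 1.3 kcal/mol in the median, at least twice as far as a gap (0.3 kcal/mol); these numbers leave aside how near either level comes to the truth.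

For this pair the gap's move is 0.0 kcal/mol: within the 0.6 kcal/mol that covers eight cases of ten; and the order stands: the lower barrier is the ethyl member's at M06-2X/def2-TZVP and at ωB97M-V/def2-TZVP.

How often such an estimate holds was counted on some computed cases of the class; for further cases it may hold less often.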